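The question: how high is the barrier of the step `C[n:7]1[n:4][c:6](C2OCCO2)[o:9][c:8]1=O>>C[N-:7][N+:4]#[C:6]C1OCCO1.O=[C:8]=[O:9]`, and what does that number stand for when the kind of energy and the level are varied?

In the five-membered ring of the reactant, N7 bears a methyl group and C6 bears a saturated five-membered ring with two oxygens. N4 stands between N7 and C6, O9 links C6 to C8, and C8 holds a carbonyl oxygen outside the ring. Two ring bonds, C6-O9 and N7-C8, break, and no bond forms. As drawn, the open product has a negative formal charge on N7, a positive one on N4 and a triple bond between N4 and C6, while C8 leaves with both its oxygens. The step drawn here, read from left to right, is a loss of carbon dioxide from a 1,3,4-oxadiazol-2(3H)-one to a nitrile imine.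

From the structures one would expect the cleavage of two bonds to be costly, with a high-energy dipole forming on top of it. The forecaster reasoned that carbon dioxide would be a very stable product. It judged that the nitrile imine would be a reactive, high-energy species. The forecaster thought that the ring would also give up its cyclic conjugation, so it expected the step to be uphill in electronic energy.

The level is ωB97M-V/def2-TZVP//B3LYP-D3(BJ)/def2-SVP in the gas phase and the energies are given in electronic energy, unless something else is named; a barrier is counted from the reactant at its lowest located minimum. The calculation arrives at a 60.6 kcal/mol barrier in electronic energy above the reactant at its lowest located minimum at ωB97M-V/def2-TZVP//B3LYP-D3(BJ)/def2-SVP in the gas phase. The blind forecast of 40.0 kcal/mol for the barrier in electronic energy above the reactant at its lowest located minimum at ωB97M-V/def2-TZVP//B3LYP-D3(BJ)/def2-SVP in the gas phase was 20.6 kcal/mol too low.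

That figure is the bare electronic one. Zero-point energy is the vibrational energy that a molecule keeps even in its lowest vibrational state. With that term, the step has a 57.7 kcal/mol barrier in electronic energy with zero-point energy above the reactant at its lowest located minimum at ωB97M-V/def2-TZVP//B3LYP-D3(BJ)/def2-SVP in the gas phase. Enthalpy comes next, with a 58.2 kcal/mol barrier in enthalpy above the reactant at its lowest located minimum at ωB97M-V/def2-TZVP//B3LYP-D3(BJ)/def2-SVP in the gas phase. Free energy brings a 56.8 kcal/mol barrier in free energy (harmonic, 1 atm) above the reactant at its lowest located minimum at ωB97M-V/def2-TZVP//B3LYP-D3(BJ)/def2-SVP in the gas phase. The treatment of the low modes gives a 57.0 kcal/mol barrier in free energy (low modes after Grimme, 1 atm) above the reactant at its lowest located minimum at ωB97M-V/def2-TZVP//B3LYP-D3(BJ)/def2-SVP in the gas phase. The other standard state then gives a 56.8 kcal/mol barrier in free energy (harmonic, 1 M) above the reactant at its lowest located minimum at ωB97M-V/def2-TZVP//B3LYP-D3(BJ)/def2-SVP in the gas phase. With the low modes treated as before, the same standard state gives a 57.0 kcal/mol barrier in free energy (low modes after Grimme, 1 M) above the reactant at its lowest located minimum at ωB97M-V/def2-TZVP//B3LYP-D3(BJ)/def2-SVP in the gas phase. Going from electronic energy to free energy (low modes after Grimme, 1 M) at B3LYP-D3(BJ)/def2-SVP in the gas phase lowers the barrier, counted from the reactant at its lowest located minimum, by 3.6 kcal/mol.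

The level of theory is the next variable. The barrier in electronic energy above the reactant at its lowest located minimum in the gas phase, always with the saddle point and the minima on both sides as optimised at B3LYP-D3(BJ)/def2-SVP, comes to 54.5 kcal/mol at B3LYP-D3(BJ)/def2-SVP, 56.1 kcal/mol at B3LYP/6-31G(d), 60.6 kcal/mol at PBE0-D3(BJ)/def2-SVP and 60.6 kcal/mol at ωB97M-V/def2-TZVP. Two comparisons start from the level of the geometries. In the first, set against B3LYP-D3(BJ)/def2-SVP, B3LYP/6-31G(d)//B3LYP-D3(BJ)/def2-SVP raises the barrier, counted from the reactant at its lowest located minimum, by 1.6 kcal/mol, both in electronic energy in the gas phase. In the second, set against B3LYP-D3(BJ)/def2-SVP, PBE0-D3(BJ)/def2-SVP//B3LYP-D3(BJ)/def2-SVP raises the barrier, counted from the reactant at its lowest located minimum, by 6.1 kcal/mol, both in electronic energy in the gas phase.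

The last question is where the step leads. The computed path has a reaction energy in electronic energy between the minima at the two ends of the path at ωB97M-V/def2-TZVP//B3LYP-D3(BJ)/def2-SVP in the gas phase that comes to 47.4 kcal/mol. It also has a reaction energy in electronic energy between the minima at the two ends of the path at B3LYP-D3(BJ)/def2-SVP in the gas phase that comes to 41.9 kcal/mol. The two sides have a reaction energy in electronic energy between the separate, relaxed molecules of the two sides at ωB97M-V/def2-TZVP//B3LYP-D3(BJ)/def2-SVP in the gas phase that comes to 51.7 kcal/mol. The blind forecast of 18.0 kcal/mol for the reaction energy in electronic energy between the separate, relaxed molecules of the two sides at ωB97M-V/def2-TZVP//B3LYP-D3(BJ)/def2-SVP in the gas phase was 33.7 kcal/mol too low.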